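Which bonds have to be made and broken, and between which atoms, when `C[Si](C)(C)[C:1]1=[CH:9][O:8][C@@H:3]1C>>C[Si](C)(C)/[C:1](=[CH:3]\C)[CH:9]=[O:8]` is read from left to right?

The step drawn here, read from left to right, is a four-electron ring opening of a 2H-oxete.

Start with the bond that has to break: O8-C3, the single bond from the ring oxygen to the carbon that carries the methyl group. It is the only bond that breaks, and no pair of atoms that is unbonded on the left becomes bonded on the right. The remaining changes are changes of bond order along the chain of atoms that stays connected: O8-C9 rises to a double bond, C1-C3 rises to a double bond, and C9-C1 drops to a single bond.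

Now look at the reactant, `C[C@H:3]1[O:8][CH:9]=[C:1]1[Si](C)(C)C`. Its ring has four atoms, C1, C9, O8 and C3, joined in that sequence and closed by the single bond between C3 and C1. The one double bond of the ring is C9-C1. C1 carries the trimethylsilyl group and no hydrogen. C9 carries one hydrogen and stands between C1 and O8. C3 is the saturated carbon of the ring: it bears one hydrogen and one methyl group, and it is a stereocentre as drawn. O8 carries nothing beyond its two ring bonds.

The product, `C/[CH:3]=[C:1](/[CH:9]=[O:8])[Si](C)(C)C`, is an open chain. O8 is now the carbonyl oxygen of an aldehyde group at C9, and C1 bears that aldehyde carbon, the silyl group and a new double bond to C3. As drawn, the methyl group on C3 lies on the same side of that double bond as the silyl group, across from C9.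

Geometries from B3LYP-D3(BJ)/def2-SVP; on them electronic energies in the gas phase, barriers from the reactant at its lowest located minimum. At B3LYP/def2-SVP this step's barrier is 23.7 kcal/mol, at B3LYP-D3(BJ)/def2-SVP 22.8 kcal/mol: a move by -0.9 kcal/mol. In its class, 206 steps computed alike, the same change comes to -0.5 kcal/mol in the median and to between -0.9 kcal/mol and 0.0 kcal/mol in eight of ten: this step lies at the lower edge of that span. A small median move, -0.5 kcal/mol: on a next step of this class computed alike allow for 0.5 kcal/mol around the barrier at B3LYP/def2-SVP with the median added: so near the sum came to the barrier at B3LYP-D3(BJ)/def2-SVP in eight of ten or more of these steps. Tried on this step: 23.2 kcal/mol expected, 22.8 kcal/mol found at B3LYP-D3(BJ)/def2-SVP: off by 0.4 kcal/mol, inside the allowance.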